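`C1CC([S@:8]([CH2:9][CH:5]=[CH2:2])=[O:1])C1`

Student: Which bonds change when this allyl sulfoxide with its cyclobutane ring rearranges, and at which atoms?

Tutor: The bonds change in a ring of five reacting atoms at the saddle point, S8, O1, C2, C5 and C9, and the step as drawn is `C1CC([S@:8]([CH2:9][CH:5]=[CH2:2])=[O:1])C1>>C1CC([S:8][O:1][CH2:2][CH:5]=[CH2:9])C1`. As drawn, from left to right, this step is a [2,3]-sigmatropic rearrangement of an allylic sulfoxide or selenoxide (the Mislow-Evans type).

Take the reactant atom by atom. S8 carries three groups: O1, drawn with a double bond to it; the methylene carbon C9; and a cyclobutane ring, joined through one of its four carbons. The drawing also gives S8 a defined configuration. C9 bears two hydrogens and is joined to C5. C5 bears one hydrogen and is joined by a double bond to C2, a terminal methylene with two hydrogens. These three carbons make up an allyl group with only hydrogens on it, and neither side of the reaction as drawn has a formal charge.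

Now read across to the right-hand side. O1 and C2 share no bond in the reactant, and the C2-O1 bond forms. The C9-S8 bond breaks, which releases the allyl chain from sulfur at the carbon that held it. C5-C9 rises to a double bond. C2-C5 drops to a single bond. S8-O1 drops to a single bond as well.

New in the product are an oxygen bridge between S8 and C2 and a terminal methylene at C9. S8 now bears O1 and the cyclobutane ring, and the drawing gives it no configuration mark.

In this class one molecule passes through the saddle point; level, geometries and harmonic frequencies: B3LYP-D3(BJ)/def2-SVP, gas phase; both barriers count from the reactant at its lowest located minimum. Added here is the change in zero-point energy, the energy that a molecule's vibrations keep even at absolute zero. A correction of -0.7 kcal/mol leads from 14.6 kcal/mol in electronic energy to 13.9 kcal/mol with zero-point energy. Four in five of 114 counted reactions of the class show a correction from -1.0 kcal/mol to -0.5 kcal/mol, median -0.7 kcal/mol. For a further reaction of the class: its electronic barrier less 0.7 kcal/mol, margin 0.3 kcal/mol: enough in at least four of five counted reactions. Here: 14.6 kcal/mol less 0.7 kcal/mol leaves 13.9 kcal/mol, against 13.9 kcal/mol computed: 0.0 kcal/mol apart, inside the margin. On the same geometries the more reliable ωB97M-V/def2-TZVP gives this step an electronic barrier of 27.8 kcal/mol.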